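We start at the board with the bond that forms and the bond that breaks: `[Pd+:4](<-[P:2](c1ccccc1)(C)C)([c:1]1c(sc(n1)SCc1ccccc1)/C=C1/C(N(Cc2ccc(cc2)F)C(S1)=O)=O)<-[OH:6][B-:3](O)([c:5]1sccc1)O>>[Pd:4](<-[OH:6][B:3](O)O)([c:1]1c(sc(n1)SCc1ccccc1)/C=C1\SC(=O)N(Cc2ccc(cc2)F)C1=O)(<-[P:2](C)(C)c1ccccc1)[c:5]1sccc1`. As drawn, the step is a transmetalation from boron to palladium. C5 leaves B3 for Pd4. On palladium we read a positive charge and a thiazole carbon, C1; that ring carries a benzylsulfanyl group and, on the ring carbon next to C1, an alkene tied to the fluorobenzyl thiazolidinedione. P2 belongs to dimethylphenylphosphine. The remaining drawn contact on Pd4 is the oxygen O6, and its boron, B3, carries a negative charge, hydroxyl groups and the thienyl ring through C5. The drawing leaves it out, but C5 bridges B3 and Pd4 from the start. The neural network potential OrbMol v2 yielded energies and geometries.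

The forecaster saw a positively charged palladium with few strong donors and took it for a hungry acceptor. The thienyl ring looked electron-rich, and with C5 already leaning on the metal in the tight ring of Pd4, O6, B3 and C5, the forecaster judged that little reorganisation was needed, with pi density at the ipso carbon sliding towards Pd4 as the ring tilted. Boron, a crowded anionic tetrahedron, stood to gain by relaxing to a neutral, planar boric acid still held through O6, and the cancellation of charge between metal and borate added to that push. Against this, the forecaster weighed the strain of the ring and the need for C5 to enter opposite the phosphine, a moderately strong donor. The heteroaryl group at C1 was thought to leave O6 weakly held, letting the oxygen loosen as boron departed. On balance, the forecaster settled on a low barrier and a saddle point fairly early to middling, with palladium already near bonding to C5 and the bond from C5 to B3 only partly stretched.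

Now we turn to the calculation. Barriers start from the starting form, in gas-phase electronic energy. We find a climb of 10.4 kcal/mol to the saddle point. One initial conformer lies behind the barrier. For the barrier the guess came to 9.0 kcal/mol, 1.4 kcal/mol too low. Does the step pay for itself? The end lies at 0.2 kcal/mol against the start, which counts as level. How far does the metal reach for the thienyl carbon? Pd4-C5 stands at 2.14 Å at the top, against 2.30 Å at the outset and 2.04 Å at the finish. The forecast of 2.30 Å for the forming bond at the saddle point was 0.16 Å too long. And how far has boron let go? C5-B3 moves from 1.66 Å at the outset to 2.04 Å at the top. The forecast of 1.83 Å for the breaking bond at the transition state ended up 0.21 Å too short. How are the groups arranged round the metal? At the top C5 stands opposite P2, and O6 opposite C1. What does the ring of Pd4, O6, B3 and C5 do along the path? The angle C5-Pd4-O6 is 69° at the outset, 79° at the top and 88° at the finish. At the outset B3-O6 is 1.54 Å, at the top 1.47 Å, at the finish 1.40 Å. What happens to the bonds that stay on the metal? At the top Pd4-C1 stands at 1.97 Å; it is 1.97 Å at the outset and 1.96 Å at the finish. Pd4-P2 moves from 2.24 Å at the outset to 2.28 Å at the top and to 2.33 Å at the finish. Before we put the pen down, we add a word on where these numbers come from. The potential aims to copy ωB97M-V with def2-TZVPD. We also mark on the board where this path stops, with the thienyl ring and the thiazole ring both on palladium. No further arrangement of the groups round palladium was computed.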